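Look at the two molecules as drawn, and start with what sits on the reacting atoms. In `CCC[C:7]#[N+:5][S-:9]` a propyl chain hangs on C7, C7 is triply bonded to N5, and N5 carries S9, which has no substituent at all. N5 bears the formal plus charge and S9 the formal minus charge. In `c1cc([C:4]#[CH:6])co1` the two alkyne carbons are easy to tell apart: C4 carries the furan ring, and C6 carries only a hydrogen.

What has to happen? C7 and S9 must each find an alkyne carbon, and the alkyne offers two carbons, so there are two ways to pair them. Every heavy atom of both molecules ends up in the product, and the hydrogen on C6 stays where it is. Only the pairing differs.

Take the substituted carbon at sulfur path. Here C7-C6 forms and S9-C4 forms, and you arrive at `CCC[c:7]1[cH:6][c:4](-c2ccoc2)[s:9][n:5]1`, with the furan ring on the carbon next to sulfur and C6 standing between the two carbons that carry the groups. Now take the substituted carbon at carbon path. Here C7-C4 forms and S9-C6 forms, and you arrive at `CCC[c:7]1[n:5][s:9][cH:6][c:4]1-c1ccoc1`, with the furan ring on the carbon right next to the one that carries the propyl chain. Keep the labels straight as you read on: the alkyne carbon bonded to C7 on one path is the one bonded to S9 on the other.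

Which pairing would you bet on from the drawings alone? The forecaster reasoned that joining C4 to C7 would bring the furan ring up against the propyl chain. It thought that the unsubstituted sulfur end would take the substituted carbon with ease. The forecaster argued that S9 would be the soft and nucleophilic end. It reasoned that the furan ring would stabilise charge developing at C4 as the bond to S9 began forming ahead of the other, but it mistook the site of that charge: sulfur bonding first to C4 would put it on C6, which does not carry the furan ring. On that mistaken premise, the forecaster judged that both effects would point the same way. The forecaster expected that the substituted carbon at sulfur path would have the lower barrier.

Now the energies. Unless something else is named, an energy here is an electronic energy at ωB97M-V/def2-TZVP on geometries from B3LYP-D3(BJ)/def2-SVP in the gas phase, and a barrier is counted from the separated molecules. The blind forecast that the substituted carbon at sulfur path would have the lower barrier does not hold: the barrier in electronic energy above the separated molecules at ωB97M-V/def2-TZVP//B3LYP-D3(BJ)/def2-SVP in the gas phase on the substituted carbon at carbon path, 11.0 kcal/mol, and that on the substituted carbon at sulfur path, 12.0 kcal/mol, are about the same.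

What do the two saddle points look like? Begin again with the pairing of C4 and sulfur. The optimised structure has lengths of 2.24 Å for C7-C6 and 2.90 Å for S9-C4 at the transition state of the substituted carbon at sulfur path. Write those two distances beside the two bonds in your own sketch.

How far have those bonds come? By bond order is meant the Wiberg bond order in the IAO basis, at B3LYP-D3(BJ)/def2-SVP. C7-C6 has made 20% of its change in bond order at the transition state of the substituted carbon at sulfur path, and S9-C4 has made 16% of its change in bond order.

Now cross over to the other pairing and make the same sketch. In the calculation this saddle point has lengths of 2.37 Å for C7-C4 and 2.58 Å for S9-C6 at the transition state of the substituted carbon at carbon path. Turning to its bond orders, C7-C4 has made 18% of its change in bond order, and S9-C6 has made 23% of its change in bond order.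

Where do these structures stand on the way from the separated molecules to the ring? The transition state is early in both paths.

Come back to the two barriers and set them side by side. The barrier in electronic energy above the separated molecules at ωB97M-V/def2-TZVP//B3LYP-D3(BJ)/def2-SVP in the gas phase of the substituted carbon at sulfur path and that of the substituted carbon at carbon path lie 1.0 kcal/mol apart, which counts as about the same. What can you say about the fork, then? The substituted carbon at carbon path and the substituted carbon at sulfur path lie too close to name a winner.

Next, the two products. The reaction energy in electronic energy between the separate, relaxed molecules of the two sides at ωB97M-V/def2-TZVP//B3LYP-D3(BJ)/def2-SVP in the gas phase on the substituted carbon at carbon path, -83.9 kcal/mol, and that on the substituted carbon at sulfur path, -84.5 kcal/mol, are about the same.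

One comparison remains, on the barriers from the geometry calculation itself. The barrier in electronic energy above the separated molecules at B3LYP-D3(BJ)/def2-SVP in the gas phase on the substituted carbon at carbon path, 7.0 kcal/mol, and that on the substituted carbon at sulfur path, 6.8 kcal/mol, are about the same.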